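Let us put the step on the board: `c1(n[c:6]([Cl:2])c(NC(C)(C)C)nc1N)C(=O)N=C(N)N.C[NH:5]C>>n1c(NC(C)(C)C)[c:6](nc(c1N)C(N=C(N)N)=O)[NH+:5](C)C.[Cl-:2]`. What happens here is an attack of a neutral amine on a chlorine-bearing heteroaryl carbon.

The forecaster reasoned at once that charge must separate, since two neutral molecules should give an ammonium ion paired with a chloride ion. In the gas phase, that separation was expected to be the main source of the barrier. The forecaster judged that the ring nitrogen next to C6 should help by accepting negative charge. The acylguanidine group was thought to withdraw some electron density as well. The forecaster argued that the free amino group and the tert-butylamino group should push electrons into the ring, and that this should make the ring a poor electrophile. The forecaster expected the ammonium hydrogen on N5 to lean toward the departing chloride, and it reasoned that this attraction should lower the energy considerably. The forecaster concluded that the deactivated ring and the charge separation should outweigh that help. For the transition state, the forecaster expected C6-N5 to be mostly formed, but it thought the bond should be clearly longer than a normal bond between an aryl carbon and an ammonium nitrogen. The forecaster expected C6-Cl2 to be stretched well beyond its normal length as chloride takes up negative charge.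

Now we read the board ourselves. Two bonds change: C6-N5 forms and C6-Cl2 breaks. N5 enters as the neutral nitrogen of the dimethylamine and carries a positive formal charge in the product, beside a chloride ion.

We turn to the calculation. The origin of geometries and energies is OrbMol v2, which is a neural network potential. Let us fix the convention: barriers start from the isolated molecules, in gas-phase electronic energy.

How high is the climb? The calculation arrives at a barrier of 27.6 kcal/mol. The blind forecast of 36.0 kcal/mol for the barrier turned out 8.4 kcal/mol too high. The path began from a single initial conformer.

We need one more convention for the structure at the transition state: Wiberg bond orders and charges stem from GFN2-xTB. In that structure we read a C6-N5 bond order of 0.44 at the saddle point, next to a C6-Cl2 bond order of 0.58. Now the two partners: the dimethylamine has given up electron density at the transition state, and the substrate has taken up electron density at the transition state.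

The new bond comes up next. For it we have C6-N5 of length 1.47 Å at the product end of the path, and beside that a C6-N5 distance of 1.85 Å in the transition structure. The forecast of 1.70 Å for C6-N5 came out 0.15 Å too short.

That leaves the breaking bond on the board. Here we write down a C6-Cl2 distance of 1.75 Å at the path's start, and beside that a C6-Cl2 distance of 2.07 Å in the transition state. The forecast of 2.20 Å for C6-Cl2 came out 0.13 Å too long. The potential was built to copy ωB97M-V with def2-TZVPD. The energy of the saddle point was lowered by three tenths of a kcal/mol, a shift fitted to DFT on steps of this kind.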